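Start with the groups on the reacting atoms, which you can read straight from the drawing: `[CH2:2]=[N+:6]=[N-:3].Fc1c(F)c(F)c([C:4]#[CH:9])c(F)c1F>>Fc1c(F)c(F)c([C:4]2=[CH:9][N:3]=[N:6][CH2:2]2)c(F)c1F`.

The step drawn here, read from left to right, is a 1,3-dipolar cycloaddition of a diazo compound to an alkyne.

What stands on the left? One molecule is diazomethane, a chain of three heavy atoms with C2 at one end, N6 in the middle and N3 at the other end. C2 carries two hydrogens, N6 a formal plus charge and N3 a formal minus charge. The other molecule is an alkyne with the triple bond C4-C9. C9 is the terminal carbon and carries one hydrogen. C4 carries the pentafluorophenyl group: a benzene ring bonded to C4 through one ring carbon, with a fluorine atom on each of the other five, including the two ring carbons next to the one bonded to C4.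

And on the right? You see one molecule with no formal charges, built around a ring of five atoms: C2, C4, C9, N3 and N6. Which bonds are new? Two bonds form. C2-C4 links the carbon with two hydrogens to the carbon with the pentafluorophenyl group, and N3-C9 links the terminal nitrogen to the carbon with one hydrogen. Which bonds are gone? None of the bonds drawn on the left is lost altogether. C2-N6, drawn double on the left, drops to a single bond. C4-C9, drawn triple on the left, is a ring double bond on the right.

The energies are electronic, in the gas phase; reaction energies are differences between the separate, relaxed molecules of the two sides; one set of geometries, optimised at B3LYP-D3(BJ)/def2-SVP, serves both levels. From B3LYP/def2-SVP to B3LYP-D3(BJ)/def2-SVP this step's reaction energy goes from -51.2 kcal/mol to -56.8 kcal/mol: a shift of -5.6 kcal/mol. In this class, with 479 steps counted, the same change of level shifts the reaction energy by -7.3 kcal/mol in the median, by -9.5 kcal/mol to -5.5 kcal/mol in eight of ten; among those counted, this step lies inside that span. With a further step of this class in hand, its reaction energy at B3LYP/def2-SVP less 7.3 kcal/mol stands for the one at B3LYP-D3(BJ)/def2-SVP, give or take 2.2 kcal/mol, that span's farthest reach from its median; the margin is on the shift between the two levels alone, not on how accurate either level is. Applied to this step, the rule turns -51.2 kcal/mol into -58.5 kcal/mol (less 7.3 kcal/mol); the value computed at B3LYP-D3(BJ)/def2-SVP is -56.8 kcal/mol; the difference, 1.7 kcal/mol, is inside the margin.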